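How high is the barrier in `C[c:2]1[n:6][n:8][cH:4][n:1][n:5]1.CS[CH:10]=[CH2:7]>>CS[C@H:10]1[C@:2]2(C)[N:6]=[N:8][C@@H:4]([N:1]=[N:5]2)[CH2:7]1`, and what does the top of that barrier look like?

On seeing these two molecules the forecaster reasoned that the nitrogen-rich ring would be the electron-poor partner and that the alkene with its sulfur would be the electron-rich one. Before following that thought further, let us read the drawing together. The ring holds four nitrogens and two carbons. C2 bears a methyl group and C4 bears a hydrogen. In the alkene, C10 bears the methylthio group and C7 is the methylene end. C2-C10 and C4-C7 are the two bonds that form, so C2 and C4 end up linked through a two-carbon bridge. In the adduct, N5-N1 and N6-N8 are drawn as double bonds, while C7-C10 and the ring's four carbon-nitrogen bonds have become single bonds.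

The step drawn here, read from left to right, is a Diels-Alder reaction of an azine with an alkene.

Partner A is `C[c:2]1[n:6][n:8][cH:4][n:1][n:5]1`, which bears N1, C2, C4, N5, N6 and N8, and partner B is `[CH2:7]=[CH:10]SC`, which bears C7 and C10.

Now back to the forecast. The forecaster reasoned that the sulfur on C10 would push electron density through the double bond onto C7. C7 was thought to be the nucleophilic end of partner B. It reasoned that C4 would be the more electrophilic and more accessible end of partner A since it carried only hydrogen. The methyl group on C2 was thought to donate weakly and to stand in the way. The forecaster concluded that the main contact at the top of the barrier would be C4-C7, and that this bond should be the shorter of the two. It expected C2-C10 to stay well stretched since that bond would join the sulfur-bearing carbon to the methyl-bearing ring carbon. For the barrier, the forecaster judged that the sulfur would activate the alkene well and that the single methyl group would temper the ring slightly. From these two effects it guessed one figure for the climb above the complex of the partners. Because both forming bonds would still be long and the ring would still keep much of its delocalization, the forecaster concluded that the transition state would sit early along the path.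

Now to what the calculation gives, beginning with the geometry. The climb runs over a structure with a single imaginary frequency of 490i cm-1. Across C2 and C10 this optimised structure has a C2-C10 distance of 2.40 Å at the transition state.

The forecast of 2.65 Å for C2-C10 was 0.25 Å too long.

For the pair at the other end of the alkene, there is a C4-C7 distance of 1.95 Å.

The forecast of 2.15 Å for C4-C7 was 0.20 Å too long.

Beside these stand a C2-C10 distance of 1.58 Å at the product end of the path and a C4-C7 distance of 1.55 Å.

Distances are one measure, and electrons give another. By bond order is meant the Wiberg bond order in the IAO basis, by charge the IAO charge, at B3LYP-D3(BJ)/def2-SVP. The two forming bonds appear as C2-C10 with a bond order of 0.24 at the transition state and C4-C7 with a bond order of 0.49. Inside the ring, the nitrogen pairs appear as N5-N1 with a bond order of 1.60 and N6-N8 with a bond order of 1.58. Expressed as progress, C2-C10 has covered 26% of the way to its product bond order, and C4-C7 has covered 52% of the way to its product bond order. On average the two forming bonds stand at 39% of their change in bond order.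

The blind forecast that the transition state would be early holds: the transition state is early.

As for the two forming bonds side by side, along the path C2-C10 lags behind C4-C7. The calculation also reports a synchronicity of 0.68 at the transition state, and along the path the bonds change in one stage.

That leaves the energies, so let me fix what they refer to. Barriers are counted from the complex of the two partners; unless something else is named they are given in free energy (harmonic, 1 M), in the gas phase, at ωB97M-V/def2-TZVP//B3LYP-D3(BJ)/def2-SVP. Take the frontier orbitals of the two molecules: the calculation places the HOMO of partner B at -5.9 eV at B3LYP-D3(BJ)/def2-SVP and the LUMO of partner A at -3.0 eV at B3LYP-D3(BJ)/def2-SVP. The gap from the HOMO of partner B to the LUMO of partner A at B3LYP-D3(BJ)/def2-SVP, 2.9 eV, is smaller than the gap from the HOMO of partner A to the LUMO of partner B at B3LYP-D3(BJ)/def2-SVP, 6.8 eV. Charge passes between the two as well: partner B has given up 0.20 e of charge at the transition state, and partner A has taken up 0.20 e of charge at the transition state.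

Reshaping the two molecules has its price, and you can follow it term by term. The ring asks for 20.5 kcal/mol of electronic energy to distort partner A into its transition-state shape at B3LYP-D3(BJ)/def2-SVP in the gas phase. The alkene asks for 10.3 kcal/mol of electronic energy to distort partner B into its transition-state shape at B3LYP-D3(BJ)/def2-SVP in the gas phase. Brought into contact, the two bent molecules show an electronic interaction energy of -22.1 kcal/mol between the two distorted partners at the transition state at B3LYP-D3(BJ)/def2-SVP in the gas phase. The 20.5 kcal/mol of electronic energy to distort partner A, the 10.3 kcal/mol of electronic energy to distort partner B and the electronic interaction energy of -22.1 kcal/mol between them add up to the barrier of 8.7 kcal/mol in electronic energy above the separated molecules at B3LYP-D3(BJ)/def2-SVP in the gas phase.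

The step as a whole comes with a -9.4 kcal/mol reaction energy in free energy (harmonic, 1 M) between the minima at the two ends of the path at ωB97M-V/def2-TZVP//B3LYP-D3(BJ)/def2-SVP in the gas phase.

Now for the figure you asked about. The climb itself comes out as a barrier of 25.6 kcal/mol in free energy (harmonic, 1 M) above the complex of the two partners at ωB97M-V/def2-TZVP//B3LYP-D3(BJ)/def2-SVP in the gas phase.

The blind forecast of 22.0 kcal/mol for the barrier in free energy (harmonic, 1 M) above the complex of the two partners at ωB97M-V/def2-TZVP//B3LYP-D3(BJ)/def2-SVP in the gas phase was 3.6 kcal/mol too low.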